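For the step `COc1c(Cl)c(C)c(Cl)c2c1[C@H]1c3c(C=O)c(OC[CH:8]=[CH2:2])[c:3]c(O)c3C[C@@H]1C(C)(C)O2>>COc1c(Cl)c(C)c(Cl)c2c1[C@H]1c3c(C=O)c4[c:3](c(O)c3C[C@@H]1C(C)(C)O2)[CH2:2][CH:8]CO4`, which bonds change, what does the transition state look like, and how high is the barrier?

C2-C3 has to be made, and no bond is drawn as broken. C2-C8, the double bond of the allyl group, falls to a single bond. C3 is the ring carbon that bears the radical and no hydrogen. One of its neighbours in the ring carries a hydroxyl group, and the other carries the oxygen of the allyl ether. C2 is the terminal methylene carbon of the allyl group. C8 is the inner carbon of that group, joined through a methylene group to the ether oxygen, and in the product C8 bears the radical. The aldehyde group stands on the ring carbon next to the one with the ether oxygen. The step is a closure of a six-membered ring by an aryl radical onto an allyl group.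

What do the two bonds measure, then, and how far apart are C2 and C3 at the saddle point? The allyl double bond of the reactant has C2-C8 of length 1.32 Å in the path's first minimum. The optimised saddle structure has C2-C3 at 2.33 Å in the transition structure, together with a C2-C8 distance of 1.34 Å at the saddle. And in the product? The new ring holds C2-C3 at 1.51 Å at the path's end and C2-C8 at 1.48 Å at the path's product end.

That leaves the energies. For these, counting starts at the reactant-side minimum, in gas-phase free energy (298 K, 1 atm, low modes treated after Grimme). The neural network potential OrbMol v2 yielded both geometries and energies. How high is the barrier to this ring closure, and where does the step finish? The calculation arrives at a barrier that comes to 7.0 kcal/mol. The step closes with a reaction energy of -39.5 kcal/mol from one end of the path to the other. The barrier comes from one initial conformer. The potential was trained to match ωB97M-V in def2-TZVPD.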